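Start with what sits on the reacting atoms in `CS[C:3]([O:4][CH2:2][C:6](C(C)=O)=[CH2:7])=[S:1]>>CS[C:3](=[O:4])[S:1][CH2:7][C:6](C(C)=O)=[CH2:2]`. On the left, C3 carries three things: a double bond to S1, a single bond to O4, and a methylthio group, whose bonds stay as drawn on both sides. O4 is tied to C2, a methylene carbon with two hydrogens and a link to C6. C6 is the middle carbon of a three-carbon unit, and it bears an acetyl group, whose carbonyl carbon is bonded straight to C6. C7 is the far end of that unit, a methylene end with two hydrogens, double-bonded to C6. The acetyl group thus stands next to both C2 and C7, on the carbon between them, and neither end carbon has a substituent of its own.

As drawn, from left to right, this step is a concerted [3,3] rearrangement of an O-allylic thiono compound to the S-allylic thiolo compound.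

Now trace the atoms from left to right. S1-C7 forms: the thiocarbonyl sulfur joins the far methylene end. O4-C2 breaks: the oxygen parts from the methylene carbon that held it. C3-O4 rises to a double bond and S1-C3 drops to a single bond, so C3 ends as a carbonyl carbon with two sulfurs on it, S1 and the sulfur of the methylthio group. C2-C6 rises to a double bond and C6-C7 drops to a single bond, so the carbon-carbon double bond has moved over by one position: C2 is now the methylene end, and C7 is the carbon tied to S1. The acetyl group stays on C6 on both sides, and in the product it again sits on a carbon of the double bond. Nothing enters and nothing leaves: the product holds the same atoms as the reactant, with a sulfur in the place on the three-carbon unit where an oxygen stood, and at the other end of it. At the saddle point S1, C3, O4, C2, C6 and C7 make up a ring of six atoms, a chair: they lie roughly as in the chair form of cyclohexane, not as in its boat form. What remains to ask is where on the path from reactant to product that saddle point stands, and where that puts this step among the others of its class.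

A bond's progress is the share made of its change in Wiberg bond order from end to end of the path; the energies, electronic, in the gas phase, at B3LYP-D3(BJ)/def2-SVP, count from the minimum at the reactant end of the path. The barrier comes to 24.3 kcal/mol, the reaction energy to -10.1 kcal/mol. The saddle point has S1-C7 at 2.50 Å (bond order 0.36) and O4-C2 at 1.89 Å (bond order 0.43). At the saddle point the two forming and breaking bonds have come 44% of their way on the mean; its class, 205 steps computed alike, has a median of 42%, with eight of ten from 40% to 44%: this step lies at the upper edge of that span, within a point of its end. These steps split at their median reaction energy, -11.7 kcal/mol: the more downhill half has its saddle points at a median of 41%, the other half at 43%: 2 points apart, the more downhill half the less far along, but step by step the tie is weak (a correlation of +0.47 between reaction energy and progress; under +0.50): in this class the two halves do not part clearly; this step is of the less downhill half. Three classes, computed alike and ordered by their median reaction energies, each with that median and, behind it, the median of how far the bonds have come at its saddle points: 171 steps of the kind a 1,3-dipolar cycloaddition of a nitrile ylide to an alkene: -61.9 kcal/mol, 23%; this step's own class, 205 steps: -11.7 kcal/mol, 42%; 509 steps of the kind a Cope rearrangement: -2.0 kcal/mol, 49%. In 0 of every 100 steps of this step's class the bond that stands in S1-C7's place is further along at the saddle point than the one in O4-C2's, in 77 the other way round; in 23 the two are level or no call can be made; for this step no call can be made. Within 2 points of the median of this step's class: there lie eight of ten or more of its steps, and so much a next step of the class has to allow for. At the more reliable ωB97M-V/def2-TZVP the median reaction energy for the 1,3-dipolar cycloaddition of a nitrile ylide to an alkene would be about -70 kcal/mol in place of -61.9 kcal/mol.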